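I start with what is drawn. The diene is `CS(=O)(=O)/[CH:7]=[CH:8]/[CH:9]=[CH2:2]`. A methylsulfonyl group sits on C7, at one end of the four-carbon chain. The other end, C2, is a plain methylene end. C8 and C9 in between carry only hydrogen. The partner is `C[N:4]=[O:6]`, a nitrogen-oxygen double bond with a methyl group on N4 and nothing on O6.

Now the product, `CS(=O)(=O)[C@@H:7]1[CH:8]=[CH:9][CH2:2][O:6][N:4]1C`. I read the connections. N4 is joined to C7, the carbon with the sulfonyl group. O6 is joined to C2. So two bonds form: C7-N4 forms, and C2-O6 forms. The rest is bookkeeping. C7-C8 drops to a single bond. C9-C2 drops to a single bond. C8-C9 rises to a double bond. N4-O6 drops to a single bond. The product ring as drawn has six members.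

At the saddle point the reacting atoms form a ring of six atoms, and its shape is endo. The geometries, saddle point and minima alike, were optimised at B3LYP-D3(BJ)/def2-SVP in the gas phase. Every other level is a single point on those geometries.

What is open? How high is the barrier at the geometry's own level? How much does the number differ when I name another level? I fix the convention before any energy: energies are given in electronic energy at B3LYP-D3(BJ)/def2-SVP in the gas phase, unless something else is named, and a barrier is counted from the separated molecules.

Shifts come before absolute values. I take the level with the other basis set and no dispersion term. In the calculation, going from B3LYP-D3(BJ)/def2-SVP to B3LYP/6-31G(d)//B3LYP-D3(BJ)/def2-SVP, in electronic energy in the gas phase, raises the barrier, counted from the separated molecules, by 9.9 kcal/mol. Next I keep that basis set and put the dispersion term back. Here going from B3LYP-D3(BJ)/def2-SVP to B3LYP-D3(BJ)/6-31G(d)//B3LYP-D3(BJ)/def2-SVP, in electronic energy in the gas phase, raises the barrier, counted from the separated molecules, by 1.6 kcal/mol.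

Now the barriers themselves. For the geometry's own level the computed result is a barrier of 1.9 kcal/mol in electronic energy above the separated molecules at B3LYP-D3(BJ)/def2-SVP in the gas phase. The next single point yields a barrier of 11.8 kcal/mol in electronic energy above the separated molecules at B3LYP/6-31G(d)//B3LYP-D3(BJ)/def2-SVP in the gas phase. The remaining one has a barrier of 3.4 kcal/mol in electronic energy above the separated molecules at B3LYP-D3(BJ)/6-31G(d)//B3LYP-D3(BJ)/def2-SVP in the gas phase.

The reaction energies get their own pass, in the same order of levels. I begin with a reaction energy in electronic energy between the separate, relaxed molecules of the two sides at B3LYP-D3(BJ)/def2-SVP in the gas phase that comes to -38.0 kcal/mol. Then comes a reaction energy in electronic energy between the separate, relaxed molecules of the two sides at B3LYP/6-31G(d)//B3LYP-D3(BJ)/def2-SVP in the gas phase that comes to -27.3 kcal/mol. I close with a reaction energy in electronic energy between the separate, relaxed molecules of the two sides at B3LYP-D3(BJ)/6-31G(d)//B3LYP-D3(BJ)/def2-SVP in the gas phase that comes to -35.5 kcal/mol. Outside that comparison, for steps much like this one the more reliable ωB97M-V/def2-TZVP puts the barrier about 9 kcal/mol higher than B3LYP-D3(BJ)/6-31G(d) does, which would make it about 12 kcal/mol for this step. ωB97M-V/def2-TZVP also gives this step a reaction energy of -33.7 kcal/mol.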